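`C[C:6]#[N+:3][CH2-:4].Clc1cccc([C:9]#[N:1])c1>>C[C:6]1=[N:3][CH2:4][N:1]=[C:9]1c1cccc(Cl)c1` and `C[C:6]#[N+:3][CH2-:4].COC[C:9]#[N:1]>>COC[C:9]1=[N:1][CH2:4][N:3]=[C:6]1C`.

The two reactions shown share their class: either one, taken from left to right as drawn, is a 1,3-dipolar cycloaddition of a nitrile ylide to a cyano group.

The 3-chlorophenyl member and the methoxymethyl member start from the same nitrile ylide on the left-hand side: C6 carries a methyl group and is triply bonded to N3, which bears a formal positive charge and is joined to the methylene carbon C4, the site of the formal negative charge. The second molecule on that side holds a cyano group, with C9 triply bonded to N1. Each right-hand side is one neutral molecule with a new five-membered ring that contains two nitrogen atoms. The ring runs through C6, N3, C4, N1 and C9. Two bonds are new there, C6-C9 and C4-N1, and no bond is gone outright. The carbon-nitrogen triple bond of the ylide is drawn double in the ring, C9-N1 is drawn double as well, and both formal charges are gone. The one group that changes stands on C9 on both sides, an atom whose bonds change. In the 3-chlorophenyl member, a ring carbon of the group is bound to C9, and the chlorine stands meta to that ring carbon. In the methoxymethyl member, a methylene carbon is bound to C9, and the oxygen, bearing a methyl group, is bound to that methylene carbon.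

For both members the reaction energy is taken between the separate, relaxed molecules of the two sides, right-hand side less left-hand side; neither the level nor the medium changes: each number is a reaction energy at B3LYP-D3(BJ)/def2-SVP in the gas phase; lower means further towards the negative; at 1.0 kcal/mol or less apart, two reaction energies are too close to call; neither kind of energy has structures of its own: structures and harmonic frequencies are those of B3LYP-D3(BJ)/def2-SVP; a molecule's zero-point-corrected energy takes in, beside the electronic energy, the energy that its harmonic vibrations keep at absolute zero.

In electronic energy the reaction energy of the 3-chlorophenyl member is -63.3 kcal/mol and that of the methoxymethyl member -64.9 kcal/mol, so that the methoxymethyl member lies 1.6 kcal/mol lower.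

For the reaction energy in the zero-point-corrected energy the calculation returns -57.8 kcal/mol for the 3-chlorophenyl member and -59.5 kcal/mol for the methoxymethyl member: a difference of 1.7 kcal/mol, and the methoxymethyl member lies lower.

Subtracting the 3-chlorophenyl member's reaction energy from the methoxymethyl member's gives the energy of a formal exchange: the methoxymethyl member's reaction forwards, the 3-chlorophenyl member's backwards.

As the kind of energy changes, the 3-chlorophenyl member's reaction energy shifts by +5.5 kcal/mol, the methoxymethyl member's by +5.4 kcal/mol; with its sign, the difference is -1.6 kcal/mol before and -1.7 kcal/mol after the change, 0.1 kcal/mol apart.

For this class the count runs over 38 pairs, which draw on 30 reactions: signs aside, the median is 5.5 kcal/mol for a reaction energy's shift and 0.2 kcal/mol for a difference's change, and 0.5 kcal/mol bounds the change in eight pairs out of ten; a lower member is named in electronic energy in 27 pairs; in the zero-point-corrected energy that member stays lower in 26, gives way in none, and the call is too close in 1; this pair was itself counted.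

In the case of one more pair from this class, no correction is applied: the difference in electronic energy is taken over in the zero-point-corrected energy, and eight times out of ten that misses by 0.5 kcal/mol or less; of the 27 ranked pairs the ranking survives in 26; the 0.2 kcal/mol of a difference compares with 5.5 kcal/mol for a reaction energy on its own: at least double; the counts compare one setting with the other and give no verdict on the harmonic treatment.

This pair's own difference changes by 0.1 kcal/mol between the two settings, within the rule's 0.5 kcal/mol; in electronic energy as in the zero-point-corrected energy, the lower reaction energy belongs to the methoxymethyl member.

How often such an estimate holds was counted on some computed cases of the class; for further cases it may hold less often.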